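Start with what sits where in `CCO[C@@H:8]([CH:1]=[CH2:4])[O:7][C:3]#[N:5]>>CCO/[CH:8]=[CH:1]/[CH2:4][N:5]=[C:3]=[O:7]`: on the left, C8 holds an ethoxy group, one hydrogen, O7 and a vinyl group, and O7 holds a cyano group. As drawn, from left to right, this step is a [3,3]-sigmatropic rearrangement of an allylic cyanate or thiocyanate to an isocyanate or isothiocyanate.

C8 has four different substituents, so it is a stereocentre as drawn. In the vinyl group, C1 is the inner carbon, with one hydrogen, and C4 is the terminal methylene carbon, with two. The cyano carbon C3 has no hydrogen: it is singly bonded to O7 and triply bonded to N5, and N5 is the end of the chain. Reading along that chain gives C4, C1, C8, O7, C3, N5, and the reactant has no ring.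

One bond forms, N5-C4, and one bond breaks, O7-C8. At the saddle point the reacting atoms form a ring of six atoms. The remaining four bonds of that ring change their order. C3-O7 rises to a double bond and C8-C1 rises to a double bond. C1-C4 drops to a single bond. N5-C3 is drawn triple on the left and double on the right. The ethoxy group has no bond on the list of changes and stays on C8.

New in the product are the alkene carbon C8, which bears the ethoxy group and one hydrogen and is no longer a stereocentre, and the methylene carbon C4, which now bears the isocyanate nitrogen. C3 now stands between two double bonds, one to N5 and one to O7.

Electronic energies in the gas phase, barriers from the reactant at its lowest located minimum; both levels on geometries from B3LYP-D3(BJ)/def2-SVP. From M06-2X/def2-TZVP to ωB97M-V/def2-TZVP this step's barrier goes from 13.5 kcal/mol to 11.9 kcal/mol: by -1.6 kcal/mol. The 165 steps of its class computed alike show -2.2 kcal/mol in the median for that change, eight of ten between -2.8 kcal/mol and -1.1 kcal/mol: this step lies inside that span. What to allow for on a next step of this class computed alike: 1.1 kcal/mol around the barrier at M06-2X/def2-TZVP with the class's median added, as in eight of ten or more of these steps. Held against this step: the sum, 11.3 kcal/mol, lies 0.6 kcal/mol from the barrier at ωB97M-V/def2-TZVP, 11.9 kcal/mol: inside the allowance.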